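What does the drawing settle, and what does it leave open? The drawing is this: `COC(=O)[C:1]1=[C:5](C2CC2)[CH2:2][C:3](=O)[O:8][CH2:6]1>>COC(=O)[C:1]([C:5](C1CC1)=[CH2:2])=[CH2:6].O=[C:3]=[O:8]`. The reactant is a ring of six atoms. C1 carries the methyl ester group and stands in a double bond to C5, which carries the cyclopropyl group. C2 is a methylene group between C5 and the carbonyl carbon C3. C6 is a methylene group between C1 and the ring oxygen O8. Each methylene group carries only its two hydrogens. As drawn, from left to right, this step is a retro-hetero-Diels-Alder loss of carbon dioxide from a 3,6-dihydro-2-pyranone to a diene.

Read against the drawing, the outline of the change is plain. C2-C3 and C6-O8 break. C3 leaves with O8 and its carbonyl oxygen as carbon dioxide, and O8-C3 rises to a double bond. C2-C5 rises to a double bond, C1-C6 rises to a double bond, and C5-C1 drops to a single bond. The ester group stays on C1 and the cyclopropyl group stays on C5. That much is bookkeeping. It leaves four things open: how hard the step is, in what sequence the two bonds go, where the top of the path lies, and whether there is one top at all.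

From these structures the forecaster expected a demanding step. It reasoned that two strong bonds would have to stretch at once. The forecaster judged C6-O8 to be the weaker and more polar of the pair. It expected allylic character across C6, C1 and C5 to compensate for the stretch of that bond. It expected the cyclopropyl group on C5 to help carry positive charge. It expected C2-C3 to keep its strength until carbon dioxide was almost formed. It concluded that C6-O8 should change ahead of C2-C3. The forecaster pictured one concerted event through a single saddle with no intermediate. The forecaster argued that the bonds would have to be largely broken before the gain from diene and carbon dioxide could be felt, so the transition state should sit midway along the path.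

All of that is still expectation. What is needed now is numbers, and numbers need definitions. For the bonds, the bond orders are of Wiberg's kind, in the IAO basis and the charges are IAO charges. For the energies, the level is B3LYP-D3(BJ)/def2-SVP in the gas phase and the energies are given in electronic energy, unless something else is named; a barrier is counted from the minimum at the reactant end of the path.

The two breaking bonds are the place to look: 2% into the stretch of the path in which the bonds change, the electronic energy at B3LYP-D3(BJ)/def2-SVP in the gas phase stands at 11.2 kcal/mol above the minimum at the reactant end of the path; C2-C3 is 1.53 Å long (bond order 0.93), C6-O8 is 1.60 Å long (0.84).

The next question is whether one saddle separates the two ends of the path, or several do. The blind forecast that the path would run in one stage holds: the path runs in one stage.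

Where along the stretch does that saddle stand? The transition state comes at 55% of the stretch of the path in which the bonds change. On its position, the blind forecast that the transition state would be central holds: judged by how far the bond changes have come, the transition state is central.

And how high is it? The calculation gives a 37.9 kcal/mol barrier in electronic energy above the minimum at the reactant end of the path at B3LYP-D3(BJ)/def2-SVP in the gas phase. Beside it stands a 42.9 kcal/mol barrier in electronic energy above the minimum at the reactant end of the path at ωB97M-V/def2-TZVP//B3LYP-D3(BJ)/def2-SVP in the gas phase. The blind forecast of 40.0 kcal/mol for the barrier in electronic energy above the minimum at the reactant end of the path at B3LYP-D3(BJ)/def2-SVP in the gas phase was 2.1 kcal/mol too high.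

Do the two breaking bonds go together, or one after the other? A single structure can mislead, so ask first about the saddle point and then about the whole stretch. At the transition state, C6-O8 is further along than C2-C3. Each bond also has its own mark on the stretch: C6-O8 is half changed at 38% of the stretch of the path in which the bonds change, and C2-C3 is half changed at 64% of that stretch. The sequence: the blind forecast that C6-O8 would change before C2-C3 along the path holds: along the path C2-C3 lags behind C6-O8.

What is left to inspect beyond the saddle? The same pair of bonds, once more: 74% into the stretch of the path in which the bonds change, the electronic energy at B3LYP-D3(BJ)/def2-SVP in the gas phase stands at 33.6 kcal/mol above the minimum at the reactant end of the path; C2-C3 is 2.00 Å long (bond order 0.33), C6-O8 is 2.43 Å long (0.08).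

The point at 74% of that stretch is not the path's end: its energy stands 29.0 kcal/mol above the minimum at the product end of the path. The whole step carries a reaction energy of 4.6 kcal/mol in electronic energy between the minima at the two ends of the path at B3LYP-D3(BJ)/def2-SVP in the gas phase.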